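`COC(OC)[C:8](=[O:7])[C:5]1=[C:2]([CH3:9])CCC1>>COC(OC)/[C:8]([OH:7])=[C:5]1\CCC[C:2]1=[CH2:9]`

`CC(C)[C:8]([C:5]1=[C:2]([CH3:9])CCC1)=[O:7]>>CC(C)/[C:8](=[C:5]1\CCC[C:2]1=[CH2:9])[OH:7]`

The two reactions drawn here belong to one class: read from left to right, each is a [1,5] sigmatropic shift of hydrogen from a methyl group, cis to the carbonyl group, to the oxygen of an enone or enal, giving a dienol.

The single change between the two structures is the group on C8: the dimethoxymethyl member carries a dimethoxymethyl group there, a carbon bearing two methoxy groups and one hydrogen, and the isopropyl member carries an isopropyl group. Each reactant is a ketone built on a five-membered carbon ring with one double bond in the ring. In both members C8 is the carbonyl carbon, double-bonded to O7 and joined to the ring at C5. C5 is double-bonded to C2, and C2 carries the methyl carbon C9. In both reactions H9-C9 breaks and H9-O7 forms. Along the atoms between them, C8-O7 drops to a single bond, C5-C8 rises to a double bond, C2-C5 drops to a single bond and C9-C2 rises to a double bond. The changed group stands on C8, an atom that keeps its neighbours and changes only its bond orders, and C8 is next to O7, the atom that takes up H9. Each product is a dienol: C8 carries the varied group and the hydroxyl oxygen O7 and is double-bonded to the ring at C5, and C2 bears a methylene end at C9.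

Which barrier is the lower is said only for gaps over 1.0 kcal/mol; the level and the medium stay the same throughout: B3LYP-D3(BJ)/def2-SVP, in the gas phase; for either member a barrier is the height above the reactant at its lowest located minimum; the geometries come from B3LYP-D3(BJ)/def2-SVP for both kinds of energy, the harmonic frequencies from the same level; 298.15 K and 1 atm, ideal gas, are the conditions of the free energies. For the dimethoxymethyl member the barrier in electronic energy is 30.2 kcal/mol, for the isopropyl member it is 29.2 kcal/mol: the two lie 1.0 kcal/mol apart, too close to call. In free energy the calculation gives 28.8 kcal/mol for the dimethoxymethyl member and 27.6 kcal/mol for the isopropyl member; the gap is 1.2 kcal/mol, and the lower barrier is the isopropyl member's. Between electronic energy and free energy the two barriers move by -1.4 kcal/mol (the dimethoxymethyl member) and -1.6 kcal/mol (the isopropyl member): the gap (the isopropyl member's barrier less the dimethoxymethyl member's) goes from -1.0 kcal/mol to -1.2 kcal/mol and so moves by 0.2 kcal/mol. Taking the counted pairs of the class together, 93 pairs of 86 reactions, the median size of a barrier's move is 1.5 kcal/mol, that of a gap's move 0.3 kcal/mol; 0.6 kcal/mol or less is the move of eight gaps in ten; 36 of the pairs have a gap that is called in electronic energy: in free energy the order is kept in 28 of these, turned round in none and too close to call in 8; this pair is among those counted. For a further pair of this class, the gap in free energy is usually found within 0.6 kcal/mol of the gap in electronic energy; a barrier by itself moves by 1.5 kcal/mol in the median, at least twice as far as a gap (0.3 kcal/mol); none of these numbers says how accurate the harmonic treatment is. For this pair the gap's move is 0.2 kcal/mol: within the 0.6 kcal/mol that covers eight cases of ten; and an order that cannot be called in electronic energy is called in free energy: the lower barrier is the isopropyl member's.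

How often such an estimate holds was counted on some computed cases of the class; for further cases it may hold less often.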